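Student: How far is the barrier of a step like this one corrected, and what margin do I keep on a further step of its kind?

Tutor: Look at what is bonded to the reacting atoms of `C=[CH:5][C:3](=O)/[N:4]=[CH:1]\[NH2:7]>>C=[CH:5][C@@H:1]([N:4]=[C:3]=O)[NH2:7]`: C3 carries a carbonyl oxygen and a vinyl group attached through C5, and C1 carries a hydrogen and the amino group N7. In this step a carbon-carbon bond forms, a carbon-carbon bond breaks, a carbon-nitrogen single bond becomes a double bond and a carbon-nitrogen double bond becomes a single bond; the steps of its class, steps that start from one molecule, taken from two public data sets and computed anew, all share this pattern of bonds between the same elements. For the class it counts which bonds change and which of them share an atom, nothing else in the molecule; no member has more than 10 non-hydrogen atoms.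

The reactant is an open chain of seven non-hydrogen atoms with no ring, and N4 is joined to C3 by a single bond and to C1 by a double bond. Along that chain C5 and C1 stand three bonds apart, with C3 and N4 between them. C3-C5 breaks and C1-C5 forms, which puts the vinyl group on C1. C3-N4 rises to a double bond and C1-N4 drops to a single bond. At the saddle point C1, N4, C3 and C5 form a ring of four atoms, and N7 lies outside it. New in the product is an isocyanate group on N4, with C3 double-bonded to both N4 and the oxygen, and a stereocentre at C1, which bears the hydrogen, the amino group, the vinyl group and N4.

The two barriers are taken from the minimum at the reactant end of the path; one level serves throughout, B3LYP-D3(BJ)/def2-SVP, for geometries and harmonic frequencies too; free energies are for an ideal gas at 1 atm, 298.15 K; in this class one molecule passes through the saddle point. Three terms lead from the electronic barrier to the free energy of activation: zero-point energy, thermal enthalpy, and minus the temperature times the entropy, each as a change. The electronic barrier of this step, 70.1 kcal/mol, becomes 67.9 kcal/mol in free energy: the correction amounts to -2.2 kcal/mol. Counted over 139 of the class's steps, the correction has a median of -2.2 kcal/mol; the middle four fifths reach from -4.0 kcal/mol to -0.6 kcal/mol; the step told here lies inside that range. On a further step of the class take 2.2 kcal/mol off the electronic barrier and keep a margin of 1.8 kcal/mol: that held in at least four of five counted steps. For this step the median correction gives 67.9 kcal/mol, the computed barrier 67.9 kcal/mol: a gap of 0.0 kcal/mol, inside the margin.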